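What stands on the reacting atoms? The drawing answers that: `CC(C)[S@@:2](=[O:5])[S:8][CH2:1]c1cccc(C(F)(F)F)c1>>CC(C)[S:2][OH:5].FC(F)(F)c1cccc([CH:1]=[S:8])c1`. Sulfur S2 carries an isopropyl group and the oxygen O5, and it is joined to S8. S8 is joined to the benzylic carbon C1, which bears H1 and an aryl ring with a trifluoromethyl group in the meta position. The step drawn here, read from left to right, is a syn elimination of a thiosulfinate over five centres, giving a thiocarbonyl compound and a sulfenic acid. Which bonds have to change? H1-O5 forms, H1-C1 breaks, S8-S2 breaks, S2-O5 drops to a single bond, and C1-S8 rises to a double bond.

What can be argued from the structures alone? The forecaster reasoned that the weak, long S8-S2 bond would keep the barrier down. It thought the oxygen would be a good internal base. It expected the aryl ring to make H1 somewhat acidic, with the trifluoromethyl group helping only slightly. The forecaster argued that the whole reaction would trade S8-S2 and a carbon-hydrogen bond for an oxygen-hydrogen bond and a moderately strong carbon-sulfur pi bond. It expected the electronic energy to go uphill since the thiocarbonyl product should be rather unstable. The sulfenic acid should gain no special stabilisation.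

A barrier means nothing until its terms are agreed. Unless the sentence names something else, read every energy as electronic energy at ωB97M-V/def2-TZVP on geometries from B3LYP-D3(BJ)/def2-SVP in the gas phase and every barrier as measured from the reactant at its lowest located minimum. How high, then, is the saddle point? Starting from the bare electronic energy, the calculation finds a 26.3 kcal/mol barrier at ωB97M-V/def2-TZVP//B3LYP-D3(BJ)/def2-SVP in the gas phase, in electronic energy, above the reactant at its lowest located minimum. On the height of this climb, the blind forecast of 27.0 kcal/mol for the barrier in electronic energy above the reactant at its lowest located minimum at ωB97M-V/def2-TZVP//B3LYP-D3(BJ)/def2-SVP in the gas phase lies 0.7 kcal/mol over the calculated value and counts as a hit.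

Is that the figure to quote, though? A molecule is never at rest. Zero-point energy is the energy that its vibrations retain even in their lowest state. Counting that term leads to a 22.6 kcal/mol barrier at ωB97M-V/def2-TZVP//B3LYP-D3(BJ)/def2-SVP in the gas phase, in electronic energy with zero-point energy, above the reactant at its lowest located minimum. What does enthalpy say? Here the saddle point stands at a 22.5 kcal/mol barrier at ωB97M-V/def2-TZVP//B3LYP-D3(BJ)/def2-SVP in the gas phase, in enthalpy, above the reactant at its lowest located minimum. And free energy? The harmonic treatment yields a 22.4 kcal/mol barrier at ωB97M-V/def2-TZVP//B3LYP-D3(BJ)/def2-SVP in the gas phase, in free energy (harmonic, 1 atm), above the reactant at its lowest located minimum. Does the treatment of the low modes matter? Handling them by the Grimme scheme yields a 22.6 kcal/mol barrier at ωB97M-V/def2-TZVP//B3LYP-D3(BJ)/def2-SVP in the gas phase, in free energy (low modes after Grimme, 1 atm), above the reactant at its lowest located minimum. The standard state is the remaining choice. For the harmonic treatment it leaves a 22.4 kcal/mol barrier at ωB97M-V/def2-TZVP//B3LYP-D3(BJ)/def2-SVP in the gas phase, in free energy (harmonic, 1 M), above the reactant at its lowest located minimum. For the low-mode treatment it leaves a 22.6 kcal/mol barrier at ωB97M-V/def2-TZVP//B3LYP-D3(BJ)/def2-SVP in the gas phase, in free energy (low modes after Grimme, 1 M), above the reactant at its lowest located minimum.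

Where does the step lead? The path ends at a reaction energy of 15.3 kcal/mol at ωB97M-V/def2-TZVP//B3LYP-D3(BJ)/def2-SVP in the gas phase, in electronic energy, between the minima at the two ends of the path. The geometry calculation has a reaction energy of 5.0 kcal/mol at B3LYP-D3(BJ)/def2-SVP in the gas phase, in electronic energy, between the minima at the two ends of the path. The products reach a reaction energy of 21.2 kcal/mol at ωB97M-V/def2-TZVP//B3LYP-D3(BJ)/def2-SVP in the gas phase, in electronic energy, between the separate, relaxed molecules of the two sides. The blind forecast of 12.0 kcal/mol for the reaction energy in electronic energy between the separate, relaxed molecules of the two sides at ωB97M-V/def2-TZVP//B3LYP-D3(BJ)/def2-SVP in the gas phase lies 9.2 kcal/mol under the calculated value.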